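`C[Se@@:6](=[O:1])[CH2:4][CH2:9]C(=O)c1ccccc1`

Three bonds carry this elimination: H9-O1 forms, H9-C9 breaks and C4-Se6 breaks. Between C9 and C4 the drawn single bond rises to a double bond, and between Se6 and O1 the drawn double bond drops to a single bond. The starting material is the selenoxide `C[Se@@](=O)CCC(=O)c1ccccc1`, with labels `C[Se@@:6](=[O:1])[CH2:4][CH2:9]C(=O)c1ccccc1`. Selenium Se6 carries a methyl group, the oxygen O1 and the methylene carbon C4. The neighbour of C4 is C9, which holds H9 and sits next to the benzoyl carbonyl group. The products are the selenenic acid `C[Se:6][OH:1]` and the phenyl vinyl ketone `[CH2:4]=[CH:9]C(=O)c1ccccc1`. All the atoms that react belong to one molecule, so nothing has to arrive from outside: O1 picks up H9, and selenium leaves C4 with the oxygen and the hydrogen on board. In the transition state the benzoyl carbonyl group is s-cis to the forming C9-C4 double bond.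

Reading a result like this with a synthesis in mind, I want three things answered. Do the hydrogen transfer and the loss of selenium happen in one go, and in what sequence? Where on the path does the top of the hill lie? How high is that hill?

A word on the yardstick comes ahead of any statement about how far a bond has come: the bond orders are of Wiberg's kind, in the IAO basis. On the question of stages, along the path the bonds change in one stage. For the hydrogen, handed from carbon to oxygen, along the path H9-C9 and H9-O1 change together. For the selenium end, along the path H9-O1 changes before C4-Se6.

Now the location of the saddle point. Here the transition state lies at 25% of the stretch of the path in which the bonds change.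

Energies need a convention, and it is this: what follows is electronic energy at B3LYP-D3(BJ)/def2-SVP in the gas phase wherever nothing else is named, with each barrier counted from the minimum at the reactant end of the path. For the height of the hill, the path itself has a barrier in electronic energy above the minimum at the reactant end of the path at B3LYP-D3(BJ)/def2-SVP in the gas phase that comes to 10.6 kcal/mol. A single-point check on the same geometries returns a barrier in electronic energy above the minimum at the reactant end of the path at ωB97M-V/def2-TZVP//B3LYP-D3(BJ)/def2-SVP in the gas phase that comes to 15.8 kcal/mol.

Beyond the saddle point the thing to look at is where H9 sits between its two partners, and what selenium still holds of C4. At the middle of the stretch the answer is on view: 50% into the stretch of the path in which the bonds change, the electronic energy at B3LYP-D3(BJ)/def2-SVP in the gas phase stands at 4.0 kcal/mol above the minimum at the reactant end of the path; H9-O1 is 1.01 Å long (bond order 0.75), H9-C9 is 1.83 Å long (0.11), C4-Se6 is 2.40 Å long (0.41).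

What remains to look at is the contact between C4 and selenium near the product end, where the selenenic acid and the enone are about to part, and the energy of the pair there. Close to the end, 97% into that stretch the energy stands at -2.1 kcal/mol; H9-O1 is 0.98 Å long (bond order 0.82), H9-C9 is 2.03 Å long (0.05), C4-Se6 is 2.86 Å long (0.16).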